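How far along its path does the saddle point of this step lie, how does that go with the reaction energy, and does this step go with its class?

At the reactant end of the path no bond has started to change, and the two molecules are still joined by no bond. The reaction as drawn is `COC(=O)C[N+:6](=[CH2:3])[O-:8].FC(F)(F)[C:5]#[CH:7]>>COC(=O)C[N:6]1[CH2:3][C:5](C(F)(F)F)=[CH:7][O:8]1`. As drawn, from left to right, this step is a 1,3-dipolar cycloaddition of a nitrone to an alkyne.

The nitrone is the left-hand molecule, and three of its atoms react or stand in the reacting chain: C3, N6 and O8. C3 is a methylene end that carries two hydrogens and is joined to N6 by a double bond. N6 carries the formal positive charge. O8 is joined to N6 by a single bond, carries the formal negative charge and bears no further group. The third substituent on N6 is a methylene group that links it to a methyl ester, and the ester carbonyl carbon stands two bonds away from N6. The alkyne is the right-hand molecule, with C5 and C7 joined by a triple bond. C5 carries the trifluoromethyl group, with its three fluorines on the carbon attached to C5. C7 carries one hydrogen, so the alkyne is terminal.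

Two bonds form. C3-C5 forms between the methylene end and the carbon bearing the trifluoromethyl group. O8-C7 forms between the oxygen and the carbon bearing the hydrogen. In the same step C3-N6 drops to a single bond and C5-C7 drops to a double bond. N6-O8 is drawn as a single bond on both sides of the reaction, and the formal charges on N6 and O8 are absent from the product as drawn. Every atom of the two molecules stands in the product.

The product is one neutral molecule with a five-membered ring of one nitrogen, one oxygen and three carbons. Reading around that ring gives N6, C3, C5, C7, O8 and back to N6. The trifluoromethyl group stays on C5, the hydrogen stays on C7, C3 keeps its two hydrogens, and the chain with the ester group stays on N6. At the saddle point the reacting atoms C3, N6, O8, C7 and C5 form a ring of five atoms.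

Energies are electronic, at B3LYP-D3(BJ)/def2-SVP in the gas phase, counted from the complex of the two partners; how far a bond has come means the share made of its change in Wiberg bond order between the path's two ends. 9.1 kcal/mol is the barrier, -52.7 kcal/mol the reaction energy. At the saddle point C3-C5 measures 2.29 Å (bond order 0.28) and O8-C7 measures 2.07 Å (bond order 0.33). The 223 steps of its class, computed alike, have a median of 31% for how far the two forming bonds have come at the saddle point, and eight of ten lie between 28% and 33%; here it is 28% on the mean: this step lies at the lower edge of that span, within a point of its end. Cut in two at their median reaction energy, -43.3 kcal/mol, these steps part so: the more downhill half has its saddle points at a median of 29%, the other half at 32%: in this class the bonds have come less far at the saddle points of the more downhill steps; this step is of the more downhill half. Over 87 classes computed alike the classes' saddle points lie at a median of 27% in the most downhill third of the classes, by their median reaction energies (-107.9 kcal/mol to -31.5 kcal/mol), of 39% in the middle third and of 51% in the third at the uphill end (-9.5 kcal/mol to +39.7 kcal/mol); this step's class, at -43.3 kcal/mol, stands in the first third; for related steps textbooks know this direction, the more downhill the earlier the saddle point, as the Hammond postulate. On a next step of this step's class allow for 3 points to either side of the class's median: eight of ten or more of its steps lie within that; less far the more downhill that next step is.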